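What happens to the atoms when these two molecules meet, and what barrier should I allow for?

Start with the groups on the reacting atoms, as the reaction is drawn: `COC[C:9]#[N+:5][S-:8].CS[CH:7]=[CH2:6]>>COC[C:9]1=[N:5][S:8][C@H:7](SC)[CH2:6]1`. The step drawn here, read from left to right, is a 1,3-dipolar cycloaddition of a nitrile sulfide to an alkene.

The nitrile sulfide `COC[C:9]#[N+:5][S-:8]` has its reacting atoms in a row: C9, N5 and S8. C9 is triple-bonded to N5, and N5 bears the formal positive charge. S8 stands at the end of the row, bonded to N5 alone, and bears the formal negative charge. C9 also carries a methoxymethyl group: the methylene carbon of that group is bonded to C9, and its oxygen bears a methyl group.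

The alkene `CS[CH:7]=[CH2:6]` has a double bond between C7 and C6. C6 is a methylene end with two hydrogens. C7 bears one hydrogen and a methylthio group. The sulfur of that group is a separate atom from S8, and none of its bonds changes in this reaction.

Now read across the arrow. Two bonds form: C9-C6 joins the nitrile carbon to the methylene end of the alkene, and S8-C7 joins the terminal sulfur to the carbon that bears the methylthio group. C6-C7 drops to a single bond, and C9-N5 drops to a double bond.

The product `COC[C:9]1=[N:5][S:8][C@H:7](SC)[CH2:6]1` is a five-membered ring made of C9, N5, S8, C7 and C6, and it has no formal charges. C9 keeps the methoxymethyl group, and C7, a stereocentre as drawn, keeps the methylthio group.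

The geometries come from B3LYP-D3(BJ)/def2-SVP; the barriers, electronic energies in the gas phase, count from the complex of the two partners. At B3LYP-D3(BJ)/def2-SVP the saddle point lies 2.6 kcal/mol below the separated molecules and above the complex to which they first bind, 10.2 kcal/mol below them: the barriers here count from that complex. The depth of the complex is no sharp number here: in a double-zeta basis close partners borrow each other's basis functions, and that lowers both the complex and the transition state by a few kcal/mol against the separated molecules. From B3LYP-D3(BJ)/def2-SVP to B3LYP-D3(BJ)/def2-TZVP this step's barrier goes from 7.6 kcal/mol to 8.4 kcal/mol: by +0.8 kcal/mol. Over 667 steps of the class, computed alike, that change has a median of +0.7 kcal/mol; its middle eight tenths run from +0.1 kcal/mol to +1.1 kcal/mol: this step lies inside that span. Add the class's median to a barrier at B3LYP-D3(BJ)/def2-SVP: in eight of ten or more of these steps the sum lay within 0.6 kcal/mol of the barrier at B3LYP-D3(BJ)/def2-TZVP; on a next step of the class allow for as much. For this step too the sum came within the allowance: 8.3 kcal/mol, 0.1 kcal/mol from its barrier at B3LYP-D3(BJ)/def2-TZVP; taken as it is, the barrier at B3LYP-D3(BJ)/def2-SVP misses that at B3LYP-D3(BJ)/def2-TZVP by 0.8 kcal/mol; this step is itself among the 667 steps counted.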